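Which bonds change in `C=[C:5]([C:1](=O)[NH2:4])/[CH:8]=[CH:2]\N>>O=[C:1]=[NH:4].C=[C:5]=[CH:8][CH2:2]N`, and what barrier does this step carry? C2-H4 has to be made, and N4-H4 and C1-C5 have to be broken. Sorted by what happens to the bonds, this step stands with steps that start from one molecule, from two public data sets, recomputed alike, in which likewise a carbon-hydrogen bond forms, a carbon-carbon bond breaks, a hydrogen-nitrogen bond breaks, a carbon-carbon single bond becomes a double bond, a carbon-nitrogen single bond becomes a double bond and a carbon-carbon double bond becomes a single bond. Of a structure only the changing bonds, and which of them have an atom in common, decide on membership; 10 non-hydrogen atoms is the largest member's size.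

The reactant `C=[C:5](/[CH:8]=[CH:2]\N)[C:1]([NH2:4])=O` is a single open-chain molecule, a primary amide whose carbonyl carbon C1 is bonded to C5. N4 is the amide nitrogen, and H4 is one of its two hydrogens. C5 bears a terminal methylene group as well as C8, and C8 is joined by a double bond to C2, which carries an amino group and one hydrogen. C1-N4 rises to a double bond, C5-C8 rises to a double bond, and C8-C2 drops to a single bond. At the saddle point the reacting atoms H4, N4, C1, C5, C8 and C2 form a ring of six atoms. Two molecules leave the step. In isocyanic acid `[NH:4]=[C:1]=O`, C1 stands between oxygen and N4, with a double bond to each. The other product, `C=[C:5]=[CH:8][CH2:2]N`, is an allene: C5 now has double bonds to its methylene carbon and to C8, and C2 has become a methylene carbon bearing the former H4 and the amino group.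

Barriers from the minimum at the reactant end of the path, in electronic energy, in the gas phase, on geometries optimised at B3LYP-D3(BJ)/def2-SVP. 72.2 kcal/mol at B3LYP/def2-SVP, 71.9 kcal/mol at B3LYP-D3(BJ)/def2-SVP: this step's barrier moves by -0.3 kcal/mol between the two. Eight of ten of the 62 steps of its class computed alike show a move between -1.5 kcal/mol and -0.2 kcal/mol, with a median of -0.8 kcal/mol: this step lies inside that span. An estimate for a next step of the class computed alike: its barrier at B3LYP/def2-SVP and the class's median on top, 0.7 kcal/mol either way, for the barrier at B3LYP-D3(BJ)/def2-SVP; eight of ten or more of the counted steps bear that out. With nothing added this step's barriers at B3LYP/def2-SVP and at B3LYP-D3(BJ)/def2-SVP lie 0.3 kcal/mol apart; adding the median gives 71.4 kcal/mol and leaves 0.5 kcal/mol: within the allowance; on this step the median added makes the miss larger, not smaller. This step belongs to the 62 steps counted.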